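What barrier and reaction energy does the step `CN(C)[C:1]([O:4][C@H:3](C(=O)C(F)(F)F)[CH:6]=[CH2:5])=[CH2:2]>>CN(C)[C:1](=[O:4])[CH2:2][CH2:5]/[CH:6]=[CH:3]\C(=O)C(F)(F)F` have at the level of its geometry, and what do two other levels give for it?

The bond C2-C5 forms and the bond O4-C3 breaks. On the left, C1 carries the dimethylamino group, O4 and the methylene end C2. C3 carries the trifluoroacetyl group, O4 and the vinyl carbon C6, and C5 is the methylene end of that vinyl group. C2 and C5 are the two ends of the chain C2, C1, O4, C3, C6, C5, so the new bond joins the ends of that chain. In the drawn product, C1-O4 rises to a double bond and C3-C6 rises to a double bond, while C2-C1 drops to a single bond and C6-C5 drops to a single bond. The step drawn here, read from left to right, is a Claisen-type [3,3]-sigmatropic rearrangement of an allyl vinyl or allyl aryl ether, sulfide or amine.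

The saddle point and the minima on both sides were optimised at B3LYP-D3(BJ)/def2-SVP in the gas phase, and each further level below is a single point on those structures. At the saddle point the reacting atoms form a ring of six atoms, and its shape is a boat: they lie roughly as in the boat form of cyclohexane.

How high does this saddle point stand above the reactant, what separates reactant from product, and how far do those numbers differ from level to level? Here the level is B3LYP-D3(BJ)/def2-SVP in the gas phase, energies are told in electronic energy and a barrier is measured from the reactant at its lowest located minimum, save where something else is named. The calculation gives a barrier of 19.3 kcal/mol in electronic energy above the reactant at its lowest located minimum at B3LYP-D3(BJ)/def2-SVP in the gas phase. For the step from end to end it has a reaction energy of -40.4 kcal/mol in electronic energy between the reactant and the product, each at its lowest located minimum at B3LYP-D3(BJ)/def2-SVP in the gas phase.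

The next level keeps the basis set and changes the functional. Here the saddle point has a barrier of 18.3 kcal/mol in electronic energy above the reactant at its lowest located minimum at B3LYP/def2-SVP//B3LYP-D3(BJ)/def2-SVP in the gas phase. The two ends of the step are separated by a reaction energy of -45.1 kcal/mol in electronic energy between the reactant and the product, each at its lowest located minimum at B3LYP/def2-SVP//B3LYP-D3(BJ)/def2-SVP in the gas phase. In electronic energy in the gas phase, the change from B3LYP-D3(BJ)/def2-SVP to B3LYP/def2-SVP//B3LYP-D3(BJ)/def2-SVP moves the barrier, counted from the reactant at its lowest located minimum, by 1.0 kcal/mol: the two values count as about the same.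

The last level keeps the functional of the geometry's level and changes the basis set. With it the saddle point has a barrier of 18.7 kcal/mol in electronic energy above the reactant at its lowest located minimum at B3LYP-D3(BJ)/6-31G(d)//B3LYP-D3(BJ)/def2-SVP in the gas phase. The two ends of the step are then separated by a reaction energy of -41.0 kcal/mol in electronic energy between the reactant and the product, each at its lowest located minimum at B3LYP-D3(BJ)/6-31G(d)//B3LYP-D3(BJ)/def2-SVP in the gas phase. In electronic energy in the gas phase, the change from B3LYP-D3(BJ)/def2-SVP to B3LYP-D3(BJ)/6-31G(d)//B3LYP-D3(BJ)/def2-SVP moves the barrier, counted from the reactant at its lowest located minimum, by 0.6 kcal/mol: the two values count as about the same.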